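Look at the reactant `[CH2:1]=[CH:4][CH2:8][C:2](O)(O)[OH:6]` as it is drawn, and ask what sits on the reacting atoms. C2 carries three hydroxyl groups, and one of them is the O6-H6 group. C2 is also bonded to the methylene carbon C8, which is bonded to C4, and C4 is joined by a double bond to the terminal carbon C1. Count around: H6, O6, C2, C8, C4, C1. That is a ring of six atoms once H6 reaches C1.

What has to happen to give `[O:6]=[C:2](O)O` and `[CH2:8]=[CH:4][CH3:1]`? C1-H6 forms. O6-H6 breaks. C2-C8 breaks. C2-O6 rises to a double bond, C8-C4 rises to a double bond, and C4-C1 drops to a single bond. The whole change, with labels, is `O[C:2](O)([OH:6])[CH2:8][CH:4]=[CH2:1]>>O[C:2](O)=[O:6].[CH3:1][CH:4]=[CH2:8]`.

What would you expect from the structures alone? A forecaster who saw no number expected a single passage through one transition state around that ring of six. The forecaster reasoned that the transfer of the hydrogen from oxygen to carbon is the cheap, polar motion that organizes the ring, so it expected O6-H6 to change before C2-C8. The forecaster thought that the reaction should be strongly exothermic, and it guessed a central transition state. For the barrier, the forecaster argued that the two spectator hydroxyl groups on C2 should weaken the bond to C8 and should stabilize the departing carbonyl fragment, so the barrier should be pulled down from what such fragmentations would normally require.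

Now walk along the path. Two conventions are needed here: the level is B3LYP-D3(BJ)/def2-SVP in the gas phase and the energies are given in electronic energy, unless something else is named; a barrier is counted from the minimum at the reactant end of the path. Also, by bond order is meant the Wiberg bond order in the IAO basis, by charge the IAO charge.

Where do the three bonds to be made or broken stand on the way up? The calculation finds that at 24% of the stretch of the path in which the bonds change the electronic energy at B3LYP-D3(BJ)/def2-SVP in the gas phase is 20.6 kcal/mol above the minimum at the reactant end of the path, with C1-H6 at 1.76 Å (bond order 0.09), O6-H6 at 1.00 Å (0.74), C2-C8 at 1.81 Å (0.77). Keep your eye on H6 between O6 and C1, and on the gap between C2 and C8.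

How high is the top? The calculation gives a barrier of 37.2 kcal/mol in electronic energy above the minimum at the reactant end of the path at B3LYP-D3(BJ)/def2-SVP in the gas phase. Beside it stands a barrier of 44.7 kcal/mol in electronic energy above the minimum at the reactant end of the path at ωB97M-V/def2-TZVP//B3LYP-D3(BJ)/def2-SVP in the gas phase. On the height, the blind forecast of 33.0 kcal/mol for the barrier in electronic energy above the minimum at the reactant end of the path at B3LYP-D3(BJ)/def2-SVP in the gas phase came out 4.2 kcal/mol too low.

Where does the top lie? The calculation finds that the transition state comes at 53% of the stretch of the path in which the bonds change. On its position, the blind forecast that the transition state would be central holds: judged by how far the bond changes have come, the transition state is central.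

Do the oxygen-hydrogen bond and the carbon-carbon bond go one by one? The calculation says that at the transition state, C2-C8 and O6-H6 are about equally far along. On the sequence, the blind forecast that O6-H6 would change before C2-C8 along the path stays open: the calculation does not settle it.

Now look at the product end, where H6 should belong to C1 and the two fragments should be apart. There the calculation finds that at 100% of the stretch of the path in which the bonds change the electronic energy at B3LYP-D3(BJ)/def2-SVP in the gas phase is 7.0 kcal/mol above the minimum at the reactant end of the path, with C1-H6 at 1.10 Å (bond order 0.89), O6-H6 at 1.85 Å (0.04), C2-C8 at 2.42 Å (0.05).

And is there any resting place between the two ends? On the shape of the path, the blind forecast that the path would run in one stage holds: the path runs in one stage.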